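Which groups sit at the reacting atoms of this reaction, `CC(C)(C)[C:8]#[N+:3][N-:4]C.Br[C:5]#[CH:2]>>CC(C)(C)[c:8]1[n:3][n:4](C)[cH:2][c:5]1Br`?

As drawn, from left to right, this step is a 1,3-dipolar cycloaddition of a nitrile imine to an alkyne.

The nitrile imine `C[N-:4][N+:3]#[C:8]C(C)(C)C` offers a chain of three atoms: C8, N3 and N4. C8 bears a tert-butyl group and is joined to N3 by a triple bond. N3 carries the formal positive charge and N4 the formal negative charge, and N4 bears a methyl group. Neither end of the chain bears a hydrogen.

What does the other partner bring? The alkyne `[CH:2]#[C:5]Br` has just two carbons, C5 and C2, joined by a triple bond. C5 bears a bromine atom and C2 a hydrogen atom.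

Which atoms become bonded? Two bonds form: C8-C5 and N4-C2. The carbon with the tert-butyl group meets the carbon with the bromine atom, and the nitrogen with the methyl group meets the carbon with the hydrogen atom. Each end of the three-atom chain thus finds one end of the alkyne.

What happens to the two triple bonds? C8-N3 and C5-C2 are each drawn as triple bonds in the reactants and as ring bonds in the product. Neither pair of atoms comes apart, and no bond on the drawing breaks.

What is new in the product? `C[n:4]1[cH:2][c:5](Br)[c:8](C(C)(C)C)[n:3]1` holds a five-membered ring of C8, N3, N4, C2 and C5, and the formal charges are gone. The tert-butyl group on C8 and the bromine atom on C5 now stand on neighbouring ring atoms, and C2 keeps its hydrogen atom beside the methyl-bearing N4.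

On geometries from B3LYP-D3(BJ)/def2-SVP throughout: electronic energies in the gas phase, with barriers from the separated molecules.

At B3LYP-D3(BJ)/def2-SVP this step's barrier is 2.5 kcal/mol, at B3LYP-D3(BJ)/def2-TZVP 4.9 kcal/mol: a move by +2.4 kcal/mol.

Over 103 steps of the class, computed alike, that change has a median of +2.5 kcal/mol; its middle eight tenths run from +2.0 kcal/mol to +3.6 kcal/mol: this step lies inside that span.

Add the class's median to a barrier at B3LYP-D3(BJ)/def2-SVP: in eight of ten or more of these steps the sum lay within 1.1 kcal/mol of the barrier at B3LYP-D3(BJ)/def2-TZVP; on a next step of the class allow for as much.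

For this step too the sum came within the allowance: 5.0 kcal/mol, 0.1 kcal/mol from its barrier at B3LYP-D3(BJ)/def2-TZVP; taken as it is, the barrier at B3LYP-D3(BJ)/def2-SVP misses that at B3LYP-D3(BJ)/def2-TZVP by 2.4 kcal/mol; this step is itself among the 103 steps counted.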